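How far does the barrier of this step move between two kinds of calculation, and what should I allow for on the next step of its kind?

Read the groups off the drawing, `C[C:9](C)=[N:3][C@@:5](C)(O)[NH2:2]>>C[C:9](C)(/[N:3]=[C:5](/C)O)[NH2:2]`: C9 carries two methyl groups, and C5 carries a methyl group and a hydroxyl group. A carbon-nitrogen bond forms, a carbon-nitrogen bond breaks, a carbon-nitrogen single bond becomes a double bond and a carbon-nitrogen double bond becomes a single bond: this step and the other members of its class, steps that start from one molecule, taken from a public data set and computed anew, share this pattern of bonds. Membership goes by the changing bonds and by which of them share an atom, not by what else the molecule bears; the largest member has 10 non-hydrogen atoms.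

The reactant is one open-chain molecule. C9 is joined by a double bond to N3, and N3 by a single bond to C5. C5 also holds the amino nitrogen N2, which gives it four different substituents, and the drawing marks it as a stereocentre. N2 bears two hydrogens and is separated from C9 by C5 and N3. In this step C9-N2 forms and C5-N2 breaks, so the amino group passes from C5 to C9 across N3. C9-N3 drops to a single bond and C5-N3 rises to a double bond. At the saddle point C9, N3, C5 and N2 make up a ring of four atoms. The product has the new bond from C9 to the amino group and the double bond between C5 and N3, and C5, now bearing three neighbours, is no stereocentre.

The geometries come from B3LYP-D3(BJ)/def2-SVP; the barriers, electronic energies in the gas phase, count from the minimum at the reactant end of the path. This step's barrier is 51.1 kcal/mol at M06-2X/def2-TZVP and 49.3 kcal/mol at ωB97M-V/def2-TZVP: it moves by -1.8 kcal/mol. Among the 116 steps of its class computed alike the median move is -1.6 kcal/mol; between -2.4 kcal/mol and -0.6 kcal/mol lie eight of ten: this step lies inside that span. For a next step computed alike expect the barrier at ωB97M-V/def2-TZVP within 1.0 kcal/mol of its barrier at M06-2X/def2-TZVP plus the class's median: eight of ten or more of the counted steps lay inside. With nothing added this step's barriers at M06-2X/def2-TZVP and at ωB97M-V/def2-TZVP lie 1.8 kcal/mol apart; once the median is added the distance is 0.2 kcal/mol (the sum: 49.5 kcal/mol): within the allowance. This step belongs to the 116 steps counted.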